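`C[N:6]=[N+:2]=[N-:8].CCS(=O)(=O)[C:7]#[N:5]`

The azide carries a methyl group on N6, and N6 is joined to N2, which in turn is joined to N8, so the three nitrogens form an unbranched chain. As drawn, N2 bears a formal positive charge and N8 a formal negative charge, while N6 has no formal charge. The nitrile partner carries an ethylsulfonyl group: the sulfur atom, with its two oxygens and its ethyl group, is bonded directly to C7, and C7 is joined to N5 by a triple bond. N5 is the terminal atom of that partner and carries no substituent. The reaction as drawn is `C[N:6]=[N+:2]=[N-:8].CCS(=O)(=O)[C:7]#[N:5]>>CCS(=O)(=O)[c:7]1[n:6](C)[n:2][n:8][n:5]1`. The step drawn here, read from left to right, is a 1,3-dipolar cycloaddition of an organic azide to a nitrile. Two bonds form: N6-C7 joins the methyl-bearing nitrogen to the carbon that holds the sulfur, and N8-N5 joins the terminal nitrogen of the azide to the nitrile nitrogen. No bond breaks in the drawing. The product holds a five-membered ring of four nitrogens and one carbon, with the methyl group on one ring nitrogen and the ethylsulfonyl group on the ring carbon. In that ring, the methyl-bearing nitrogen and the sulfonyl-bearing carbon are neighbours.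

The path is now followed from the reactant end. What follows is electronic energy at B3LYP-D3(BJ)/def2-SVP in the gas phase wherever nothing else is named, with each barrier counted from the complex of the two partners. For the bonds, the bond orders are of Wiberg's kind, in the IAO basis and the charges are IAO charges. The atom pairs to look at are N6 with C7 and N8 with N5. 2% into the stretch of the path in which the bonds change, the electronic energy at B3LYP-D3(BJ)/def2-SVP in the gas phase stands at 6.8 kcal/mol above the complex of the two partners; N6-C7 is 2.28 Å long (bond order 0.12), N8-N5 is 2.72 Å long (0.05). Where does the transition state lie? The transition state comes at 39% of the stretch of the path in which the bonds change. By bond order, how far have the two forming bonds come there? The two forming bonds have made 26% of their change in bond order at the transition state, on average: by that measure (under 40% early, over 60% late) it is early; where it lies on the way, in per cent of the stretch, is another measure. How high does the transition state stand? The calculation gives a barrier of 14.7 kcal/mol in electronic energy above the complex of the two partners at B3LYP-D3(BJ)/def2-SVP in the gas phase. Right beside it stands a barrier of 19.3 kcal/mol in electronic energy above the complex of the two partners at ωB97M-V/def2-TZVP//B3LYP-D3(BJ)/def2-SVP in the gas phase. The path runs in one stage. The labels to read beyond the transition state are again N6-C7 and N8-N5. 97% into the stretch of the path in which the bonds change, the electronic energy at B3LYP-D3(BJ)/def2-SVP in the gas phase stands at 27.0 kcal/mol below the complex of the two partners; N6-C7 is 1.37 Å long (bond order 1.21), N8-N5 is 1.48 Å long (1.15). The point at 97% of that stretch is not the path's end: its energy stands 8.1 kcal/mol above the minimum at the product end of the path. For the whole step, the calculation finds a reaction energy of -35.1 kcal/mol in electronic energy between the minima at the two ends of the path at B3LYP-D3(BJ)/def2-SVP in the gas phase.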